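Student: What happens, bond by bond, along the path of `Fc1ccc([C:5]#[N+:4][O-:2])cc1.N#C[C:9]#[C:3]C#N>>N#C[c:9]1[c:5](-c2ccc(F)cc2)[n:4][o:2][c:3]1C#N`?

Tutor: Start with the bonds that have to be made: C5-C9 forms and O2-C3 forms, and neither partner loses an atom on the way. Now read the two partners slowly. In `Fc1ccc([C:5]#[N+:4][O-:2])cc1`, C5 carries the fluorophenyl group and is triple-bonded to N4; N4 carries the formal plus charge and is bonded to O2, which carries the formal minus charge. So the chain C5, N4, O2 has a carbon at one end and an oxygen at the other. In `N#C[C:9]#[C:3]C#N`, C9 and C3 are triple-bonded to each other, and each of them carries a cyano group. The two new bonds tie the ends of that chain to C9 and C3. So a ring closes in `N#C[c:9]1[c:5](-c2ccc(F)cc2)[n:4][o:2][c:3]1C#N`, and you can walk round it atom by atom: O2 to N4, N4 to C5, C5 to C9, C9 to C3, C3 back to O2. It has five atoms. The formal charges on N4 and O2 are gone there, the fluorophenyl group stays on C5, and the cyano groups stay on C9 and C3.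

As drawn, from left to right, this step is a 1,3-dipolar cycloaddition of a nitrile oxide to an alkyne.

Now we can follow it along the path, and for that you need two conventions. What follows is electronic energy at B3LYP-D3(BJ)/def2-SVP in the gas phase, with each barrier counted from the complex of the two partners, wherever nothing else is named. By bond order is meant the Wiberg bond order in the IAO basis, by charge the IAO charge.

Keep your eye on the atom pairs C5-C9 and O2-C3: the point at 25% of the stretch of the path in which the bonds change has an electronic energy at B3LYP-D3(BJ)/def2-SVP in the gas phase of 13.7 kcal/mol above the complex of the two partners, with 2.33 Å for C5-C9 (bond order 0.18), 2.22 Å for O2-C3 (0.19).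

Where does the transition state lie? The transition state lies at 31% of the stretch of the path in which the bonds change.

How high is the barrier at that transition state? The calculation finds a 14.1 kcal/mol barrier at B3LYP-D3(BJ)/def2-SVP in the gas phase, in electronic energy, above the complex of the two partners, and beside it stands a 14.5 kcal/mol barrier at ωB97M-V/def2-TZVP//B3LYP-D3(BJ)/def2-SVP in the gas phase, in electronic energy, above the complex of the two partners.

How far have the two forming bonds come in bond order at the transition state? The two forming bonds have made 21% of their change in bond order at the transition state, on average: by that measure (under 40% early, over 60% late) it is early; where it lies on the way, in per cent of the stretch, is another measure. The path runs in one stage.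

Return to the same atom pairs, C5-C9 and O2-C3, at a point beyond the transition state: the point at 98% of the stretch of the path in which the bonds change has an electronic energy at B3LYP-D3(BJ)/def2-SVP in the gas phase of 49.2 kcal/mol below the complex of the two partners, with 1.52 Å for C5-C9 (bond order 1.12), 1.44 Å for O2-C3 (1.06).

The path goes on beyond the point at 98% of that stretch: the energy there is still 18.6 kcal/mol above the minimum at the product end of the path. For the whole step, the calculation gives a reaction energy of -67.8 kcal/mol at B3LYP-D3(BJ)/def2-SVP in the gas phase, in electronic energy, between the minima at the two ends of the path. B3LYP-D3(BJ)/def2-SVP puts this step's reaction energy too high: on the same geometries ωB97M-V/def2-TZVP gives -77.9 kcal/mol.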